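A student asks: in `Fc1c(F)c(F)c([C:2]#[CH:3])c(F)c1F.C1CO[BH:5]O1>>Fc1c(F)c(F)c([C:2](=[CH2:3])[B:5]2OCCO2)c(F)c1F`, which bonds have to be made and broken, and what do the molecules on each side of the arrow look like?

Two bonds have to be made, C2-B5 and C3-H5, and one has to be broken, B5-H5. The step drawn here, read from left to right, is a hydroboration of an alkyne by a free monomeric borane, boron and hydrogen adding to one side over four centres.

Let us take the left side slowly, where two separate molecules stand. One is `[CH:3]#[C:2]c1c(F)c(F)c(F)c(F)c1F`, a benzene ring bearing five fluorine atoms and an ethynyl group. In that group, C2 is the alkyne carbon bonded to the ring, and C3 is the end carbon, which bears one hydrogen. The other molecule is `[BH:5]1OCCO1`, a five-membered ring of one boron, two oxygen and two carbon atoms, with the two carbons joined to each other as methylene groups. Its boron atom, B5, is bonded to both ring oxygens and to the hydrogen H5.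

Now look at the right side, where one molecule stands, the alkene `[CH2:3]=[C:2]([B:5]1OCCO1)c1c(F)c(F)c(F)c(F)c1F`. Here C2 carries the fluorinated benzene ring and B5, and it bears no hydrogen, just as it bore none on the left. The bond C2-C3 is drawn triple on the left and double on the right. C3 has become a methylene end: it keeps its original hydrogen and also holds the former H5, which passes from B5 to C3. Both hydrogens of the alkene therefore stand on C3. B5 has three bonds on each side of the arrow: its partners on the right are the two ring oxygens and C2.

By reaction energy is meant the difference between the separate, relaxed molecules of the two sides; the two levels differ in how the energy is computed, not in the structures: the geometries are those of B3LYP-D3(BJ)/def2-SVP; all energies are electronic energies in the gas phase.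

This step's reaction energy reads -48.0 kcal/mol at B3LYP/def2-SVP and -53.7 kcal/mol at B3LYP-D3(BJ)/def2-SVP: the reaction energy shifts by -5.7 kcal/mol.

Within the class, over 155 counted steps, the median shift is -5.3 kcal/mol, with eight of ten between -7.7 kcal/mol and -4.1 kcal/mol; among those counted, this step lies inside that span.

Given a further step of the class, take 5.3 kcal/mol off its reaction energy at B3LYP/def2-SVP to estimate the one at B3LYP-D3(BJ)/def2-SVP, with a margin of 2.4 kcal/mol (how far that span reaches from its median); the margin tells how well the one level can stand in for the other in this class, not how accurate either is.

For this step the rule yields -48.0 kcal/mol less 5.3 kcal/mol, that is -53.3 kcal/mol, where B3LYP-D3(BJ)/def2-SVP gives -53.7 kcal/mol; the difference, 0.4 kcal/mol, is inside the margin; the rule aside, 5.7 kcal/mol separates the value at B3LYP/def2-SVP from the value at B3LYP-D3(BJ)/def2-SVP.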